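In what order do the two new bonds of this step take shape? The step as drawn is `C[C:7]#[N+:8][O-:5].CN(Cc1ccccc1)[C:1]#[N:2]>>CN(Cc1ccccc1)[c:1]1[o:5][n:8][c:7](C)[n:2]1`. As drawn, from left to right, this step is a 1,3-dipolar cycloaddition of a nitrile oxide to a cyano group. Partner A is `C[C:7]#[N+:8][O-:5]`, which bears O5, C7 and N8, and partner B is `CN([C:1]#[N:2])Cc1ccccc1`, which bears C1 and N2. In partner A, C7 carries a methyl group and is triply bonded to N8, which bears a formal positive charge; O5, bonded to N8, bears a formal negative charge. In partner B, C1 carries an amine nitrogen with a methyl group and a benzyl group, and C1 is triply bonded to N2. Two bonds must form, C7-N2 and O5-C1, and these close a ring of five atoms: C1, O5, N8, C7 and N2. How far apart do the reacting atoms stand at the transition state? The optimised structure has lengths of 2.01 Å for C7-N2 and 2.42 Å for O5-C1 at the transition state. The product end of the path has a C7-N2 distance of 1.37 Å at the product end of the path and an O5-C1 distance of 1.34 Å. How far has each bond come? By bond order is meant the Wiberg bond order in the IAO basis, by charge the IAO charge, at B3LYP-D3(BJ)/def2-SVP. The two forming bonds show a bond order of 0.31 for C7-N2 at the transition state and a bond order of 0.16 for O5-C1. C7-N2 has made 25% of its change in bond order, and O5-C1 has made 14% of its change in bond order. Along the path O5-C1 lags behind C7-N2, and the path has a single stage. The saddle point has a single imaginary frequency of 412i cm-1, and of the stretching of the two forming bonds in the imaginary mode, C7-N2 makes up 70%. Where does this structure lie between the two ends? The transition state is early, and on average the two forming bonds stand at 20% of their change in bond order at the transition state. How high is the climb? The level is ωB97M-V/def2-TZVP//B3LYP-D3(BJ)/def2-SVP in the gas phase, the energies are given in electronic energy and a barrier is counted from the complex of the two partners, unless something else is named. The calculation gives a 19.1 kcal/mol barrier in electronic energy above the complex of the two partners at ωB97M-V/def2-TZVP//B3LYP-D3(BJ)/def2-SVP in the gas phase. What does it cost to bend each partner into shape? In the calculation, the 19.8 kcal/mol of electronic energy to distort partner A, the 4.9 kcal/mol of electronic energy to distort partner B and the electronic interaction energy of -18.2 kcal/mol between them add up to the barrier of 6.5 kcal/mol in electronic energy above the separated molecules at B3LYP-D3(BJ)/def2-SVP in the gas phase. Which partner gives electrons? Among the frontier orbitals, the gap from the HOMO of partner B to the LUMO of partner A at B3LYP-D3(BJ)/def2-SVP, 7.4 eV, is larger than the gap from the HOMO of partner A to the LUMO of partner B at B3LYP-D3(BJ)/def2-SVP, 6.1 eV. Where does the step end? The computed profile closes with a -60.9 kcal/mol reaction energy in electronic energy between the minima at the two ends of the path at ωB97M-V/def2-TZVP//B3LYP-D3(BJ)/def2-SVP in the gas phase.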